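Which groups stand on the reacting atoms? In `Fc1ccc([C:6]#[N+:2][O-:1])cc1.COC[C:3]#[CH:5]>>COC[c:3]1[o:1][n:2][c:6](-c2ccc(F)cc2)[cH:5]1`, C6 carries a phenyl ring with a fluorine para to the point of attachment, C3 carries a methoxymethyl group, and C5 carries a hydrogen.

The step drawn here, read from left to right, is a 1,3-dipolar cycloaddition of a nitrile oxide to an alkyne.

What is each molecule? On the left, `[O-:1][N+:2]#[C:6]c1ccc(F)cc1` is the nitrile oxide, a chain of C6, N2 and O1 with a triple bond C6-N2, a formal positive charge on N2 and a formal negative charge on O1. Beside it, `[CH:5]#[C:3]COC` is a terminal alkyne with its triple bond C5-C3. On the right stands one molecule, `COC[c:3]1[cH:5][c:6](-c2ccc(F)cc2)[n:2][o:1]1`, an isoxazole: its ring of five atoms runs through O1, N2, C6, C5 and C3. Every atom of the two reactants appears in this product.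

Which bonds are new? Two bonds form. C6-C5 joins the aryl-bearing carbon of the nitrile oxide to the terminal carbon of the alkyne. O1-C3 puts the oxygen on the alkyne carbon that bears the methoxymethyl group, and the ring closes.

Which bonds are gone? The drawing breaks no link between two atoms outright. Both triple bonds disappear as triple bonds: C6-N2 and C5-C3 stand in the product as bonds of the ring. The formal charges on N2 and O1 are gone as well.

The class is one in which two molecules become one; each reaction energy is the difference between the separate, relaxed molecules of the two sides: what the product side has, less what the reactant side has; the level is B3LYP-D3(BJ)/def2-SVP in the gas phase, for geometries and harmonic frequencies too. This step's reaction energy: -83.1 kcal/mol in electronic energy, -78.4 kcal/mol with zero-point energy; the correction is +4.7 kcal/mol. The correction is a change in zero-point energy, the energy that every vibration keeps even at absolute zero: where two molecules join, part of their translation and rotation turns into new vibrations, which add to the product side's zero-point energy. Class aside, over 22,029 computed steps in which two molecules become one, none larger than 28 non-hydrogen atoms, the corrections centre on a median of +4.5 kcal/mol, with four in five between +3.4 kcal/mol and +5.6 kcal/mol; where no class is known, add 4.5 kcal/mol to the electronic reaction energy and keep a margin of 1.1 kcal/mol. That margin comes from the classes counted, most of them cycloadditions, and holds less often outside them. Within the class, over 231 counted steps, the correction has its median at +4.7 kcal/mol; +3.9 kcal/mol to +5.1 kcal/mol holds four of five; this step lies inside that range. With the class known, add 4.7 kcal/mol to a further step's electronic reaction energy to get the one with zero-point energy, with a margin of 0.8 kcal/mol, that range's farthest reach from its median; such a margin covers the correction alone and says nothing of how accurate either reaction energy is. On this step, by the count of molecules alone, -83.1 kcal/mol plus 4.5 kcal/mol gives -78.6 kcal/mol, 0.2 kcal/mol from the computed -78.4 kcal/mol: inside the count's margin of 1.1 kcal/mol. With the class's median, -83.1 kcal/mol plus 4.7 kcal/mol, the estimate for this step, -78.4 kcal/mol, meets the computed value to the tenth; here the class's rule comes nearer.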